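Both paths start from the same two molecules, `c1ccc([C:6]#[N+:1][CH2-:9])cc1` and `CC[C:3]#[CH:7]`, and both end in a ring. In the phenyl-bearing molecule, C6 carries the phenyl group and is bonded to N1, and N1 is bonded to the methylene end C9. In the alkyne, C3 carries the ethyl group, while C7 is the terminal carbon and bears one hydrogen. N1 makes no new bond on either path and stays between C6 and C9. Each product holds a five-membered ring, and C3-C7, a triple bond in the alkyne, is a double bond in each product, as is C6-N1, drawn as a triple bond in the phenyl-bearing molecule. The fork lies in which end of the phenyl-bearing molecule meets which alkyne carbon.

The substituted carbon at unsubstituted carbon path is drawn as `c1ccc([C:6]#[N+:1][CH2-:9])cc1.CC[C:3]#[CH:7]>>CC[C:3]1=[CH:7][C:6](c2ccccc2)=[N:1][CH2:9]1`. Here C6-C7 forms and C9-C3 forms, giving `CC[C:3]1=[CH:7][C:6](c2ccccc2)=[N:1][CH2:9]1`, in which C7 stands between C3 and C6 and the ethyl-bearing carbon is bonded to the methylene carbon. The substituted carbon at substituted carbon path is drawn as `c1ccc([C:6]#[N+:1][CH2-:9])cc1.CC[C:3]#[CH:7]>>CC[C:3]1=[CH:7][CH2:9][N:1]=[C:6]1c1ccccc1`. Here C6-C3 forms and C9-C7 forms, giving `CCC1=CCN=C1c1ccccc1`, in which the ethyl-bearing and phenyl-bearing carbons are directly bonded. Three questions stand open. What do the four reacting carbons look like at each transition state? How high is each barrier? How far has each new bond come?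

Charges and bond orders need a convention: charges are IAO charges and bond orders are Wiberg bond orders in the IAO basis, at B3LYP-D3(BJ)/def2-SVP. On the path that joins C6 to C7, the two ends of the phenyl-bearing molecule show a charge of 0.03 e on C6 at the transition state of the substituted carbon at unsubstituted carbon path and a charge of -0.25 e on C9. Its alkyne carbons show a charge of -0.25 e on C7 and a charge of -0.07 e on C3. On the path that joins C6 to C3, the same two ends show a charge of 0.01 e on C6 at the transition state of the substituted carbon at substituted carbon path and a charge of -0.23 e on C9. Its alkyne carbons show a charge of -0.04 e on C3 and a charge of -0.28 e on C7.

The next question concerns height. What follows is electronic energy at ωB97M-V/def2-TZVP on geometries from B3LYP-D3(BJ)/def2-SVP in the gas phase, with each barrier counted from the separated molecules, wherever nothing else is named. The calculation finds that the barrier in electronic energy above the separated molecules at ωB97M-V/def2-TZVP//B3LYP-D3(BJ)/def2-SVP in the gas phase on the substituted carbon at substituted carbon path, 9.1 kcal/mol, and that on the substituted carbon at unsubstituted carbon path, 9.8 kcal/mol, are about the same. Stated as a gap, the barrier in electronic energy above the separated molecules at ωB97M-V/def2-TZVP//B3LYP-D3(BJ)/def2-SVP in the gas phase of the substituted carbon at unsubstituted carbon path and that of the substituted carbon at substituted carbon path lie 0.7 kcal/mol apart, which counts as about the same. For the fork itself, the substituted carbon at substituted carbon path and the substituted carbon at unsubstituted carbon path lie too close to name a winner.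

Where does each transition state stand along its path? In the optimised structures, the transition state is early in both paths. Within each path, the two new bonds can then be set against each other. For the pairing of C6 with C7 and C9 with C3, at the transition state of the substituted carbon at unsubstituted carbon path, C9-C3 and C6-C7 are about equally far along. For the rival pairing, C9-C7 and C6-C3 are about equally far along at the transition state of the substituted carbon at substituted carbon path. Across the fork, the two paths are about the same in the mean share of their change in bond order that the two forming bonds have made and the synchronicity, all at the transition state.

What differs at the far end of each path is the product, with its two groups placed differently on the ring. How do the two products compare in energy? The reaction energy in electronic energy between the separate, relaxed molecules of the two sides at ωB97M-V/def2-TZVP//B3LYP-D3(BJ)/def2-SVP in the gas phase on the substituted carbon at unsubstituted carbon path, -96.2 kcal/mol, is lower than that on the substituted carbon at substituted carbon path, -94.0 kcal/mol. For the method behind the geometries, the barrier in electronic energy above the separated molecules at B3LYP-D3(BJ)/def2-SVP in the gas phase on the substituted carbon at substituted carbon path, 6.4 kcal/mol, and that on the substituted carbon at unsubstituted carbon path, 7.0 kcal/mol, are about the same.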